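Let us begin with the ring of six reacting atoms at the saddle point of this step, `Cl[C:3]1=[CH:2][CH:5]=[CH:7]CC1.O=C[C:8]#[C:9]c1ccccc1>>O=C[C:8]1=[C:9](c2ccccc2)[C@@H:7]2CC[C@@:3]1(Cl)[CH:2]=[CH:5]2`. Round that ring we have C3, C2, C5, C7, C9 and C8. On the left of the board stands `Cl[C:3]1=[CH:2][CH:5]=[CH:7]CC1`, with chlorine on C3 and the double bonds C3-C2 and C5-C7. Beside it stands `O=C[C:8]#[C:9]c1ccccc1`, with the aldehyde group on C8 and the phenyl group on C9. Reading across to the product, C3-C8 forms and C7-C9 forms. C2-C5 rises to a double bond. C3-C2 and C5-C7 each drop to a single bond. C8-C9 is drawn triple on the left and double on the right.

The step drawn here, read from left to right, is a Diels-Alder reaction with an alkyne as the dienophile. Turning an acyl group about its bond to the alkyne carbon can give more than one saddle point, and only one of them is given here, so its barrier is not shown to be the lowest; a check of eight reactions of amide, aldehyde, trifluoromethyl ketone and diester alkynes (b3lyp-d3bj with def2-svp, up to five starts each) found two to four, the two lowest about the same in height on six, close on two.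

Our structures have one origin: the saddle point and the minima on both sides are optimised at B3LYP-D3(BJ)/def2-SVP, and each of the other levels is a single point on those structures. We put three questions on the board. How high is the barrier at the level of the geometry? What do the other two levels give for this one saddle point? And how far does each of them stand from the first?

From here on, energies are given in electronic energy at B3LYP-D3(BJ)/def2-SVP in the gas phase and a barrier is counted from the separated molecules, unless something else is named. For this saddle point the calculation yields a 12.9 kcal/mol barrier at B3LYP-D3(BJ)/def2-SVP in the gas phase, in electronic energy, above the separated molecules. Next on the board, from a single point on these structures, comes an 18.3 kcal/mol barrier at ωB97X-D/def2-SVP//B3LYP-D3(BJ)/def2-SVP in the gas phase, in electronic energy, above the separated molecules. The remaining single point gives a 19.9 kcal/mol barrier at ωB97X-D/6-311+G(d,p)//B3LYP-D3(BJ)/def2-SVP in the gas phase, in electronic energy, above the separated molecules.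

Now the two ends of the path, taken in the same order. The optimised minima carry a -48.7 kcal/mol reaction energy at B3LYP-D3(BJ)/def2-SVP in the gas phase, in electronic energy, between the separate, relaxed molecules of the two sides. The first single point on those minima returns a -53.8 kcal/mol reaction energy at ωB97X-D/def2-SVP//B3LYP-D3(BJ)/def2-SVP in the gas phase, in electronic energy, between the separate, relaxed molecules of the two sides. The second returns a -48.0 kcal/mol reaction energy at ωB97X-D/6-311+G(d,p)//B3LYP-D3(BJ)/def2-SVP in the gas phase, in electronic energy, between the separate, relaxed molecules of the two sides.

That leaves the third question, and we go back to the barrier, measuring each single point against the geometry's own level. For the first single point, going from B3LYP-D3(BJ)/def2-SVP to ωB97X-D/def2-SVP//B3LYP-D3(BJ)/def2-SVP, in electronic energy in the gas phase, raises the barrier, counted from the separated molecules, by 5.4 kcal/mol. For the second, going from B3LYP-D3(BJ)/def2-SVP to ωB97X-D/6-311+G(d,p)//B3LYP-D3(BJ)/def2-SVP, in electronic energy in the gas phase, raises the barrier, counted from the separated molecules, by 7.0 kcal/mol.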